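Take the groups as they stand, here on the reaction as drawn: `C[N:8]1[C:6](=[O:4])[C:2](=O)[C:7](Cl)=[C:5]1c1cccc(F)c1>>C/[N:8]=[C:5](\c1cccc(F)c1)[C:7](Cl)=[C:2]=O.[C-:6]#[O+:4]`. What sits on the atoms of the bonds that change? N8 carries a methyl group, and that methyl group is still on N8 on the product side. C5 carries a phenyl ring with a fluorine at its meta position, and C7, its neighbour in the ring, carries a chlorine. C6 carries O4 as a carbonyl oxygen, and C2 carries a carbonyl oxygen of its own, which has no label. So you have two carbonyl carbons side by side, C6 and C2, and N8 is bonded to C6 on one side and to C5 on the other.

The step drawn here, read from left to right, is a loss of carbon monoxide from a pyrrole-2,3-dione to an imidoylketene.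

What is the reactant, then? It is a five-membered ring of N8, C6, C2, C7 and C5, with a double bond between C7 and C5. Which bonds break? Two of them, N8-C6 and C6-C2, and both end at C6. What is left on C6? O4 alone, and the pair departs as carbon monoxide, drawn with a triple bond between C6 and O4 and with a formal charge on each of the two atoms. Does any new bond form between atoms that were apart? None does in this step.

And what remains of the ring? An open chain. In it, N8-C5 rises to a double bond, so N8 stands as an imine nitrogen bearing its methyl group. C7-C5 drops to a single bond. C2-C7 rises to a double bond, and C2 keeps its oxygen, so C7, C2 and that oxygen make up the ketene end of the chain. The chlorine remains on C7, and the fluorinated phenyl ring remains on C5. The chain holds every atom of the reactant except C6 and O4.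

A bond's progress is the share made of its change in Wiberg bond order from end to end of the path; the energies, electronic, in the gas phase, at B3LYP-D3(BJ)/def2-SVP, count from the minimum at the reactant end of the path. The step has a barrier of 50.4 kcal/mol and a reaction energy of +42.7 kcal/mol. At the saddle point N8-C6 measures 2.16 Å (bond order 0.27) and C6-C2 measures 2.31 Å (bond order 0.21). There the two breaking bonds have come 77% of their way on the mean; in its class, 227 steps computed alike, the median is 74% and eight of ten lie between 71% and 77%: this step lies at the upper edge of that span, within a point of its end. Of these steps the half with a reaction energy of +38.0 kcal/mol or under has its saddle points at a median of 73%, the other half at 76%: in this class the bonds have come less far at the saddle points of the less uphill steps; this step is of the more uphill half. From class to class: of the 167 classes computed alike, the third whose median reaction energies are the most downhill (-107.9 kcal/mol to -35.0 kcal/mol) has its classes' saddle points at a median of 26%, the middle third 39%, the third at the uphill end (-7.8 kcal/mol to +38.4 kcal/mol) 51%; this step's class, at +38.0 kcal/mol, is of the last third; for related steps textbooks know this direction, the more downhill the earlier the saddle point, as the Hammond postulate. Eight of ten or more of the steps of this step's class keep within 3 points of its median; allow for as much on a next step of the class; less far the less uphill that next step is. This step's reaction energy is better taken from ωB97M-V/def2-TZVP, which on the same geometries gives +33.8 kcal/mol. At ωB97M-V/def2-TZVP the median reaction energy for this step's class would be about +29 kcal/mol in place of +38.0 kcal/mol.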